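The bonds you have to make in `[N-:5]=[N+:8]=[O:2].Clc1cccc(C[C:3]#[CH:7])c1>>Clc1cccc(C[c:3]2[o:2][n:8][n:5][cH:7]2)c1` are O2-C3 and N5-C7.

As drawn, from left to right, this step is a 1,3-dipolar cycloaddition of nitrous oxide to an alkyne.

What do you have on the left? Nitrous oxide is a chain of three atoms, N5, N8 and O2, drawn with a formal negative charge on N5 and a formal positive charge on N8; O2 and N5 are its two ends. The other molecule is a terminal alkyne: C3 and C7 share the triple bond, C7 carries a hydrogen, and C3 carries a methylene group that leads to a chlorophenyl ring, with the chlorine meta to that methylene.

And on the right? You have one molecule, with a five-membered ring in the sequence O2, N8, N5, C7, C3. O2 is now bonded to C3, the carbon with the methylene group, and N5 to C7, the carbon with the hydrogen.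

Which bonds are gone? No atom leaves, and no link between two atoms is lost outright. O2-N8, double in nitrous oxide, drops to a single bond. C3-C7, the triple bond of the alkyne, becomes a bond of the ring. The product is drawn with no formal charge on any atom.

For both reaction energies the reactant side's energy is taken off the product side's: a difference between the separate, relaxed molecules of the two sides; throughout this class two molecules become one; energies, geometries and harmonic frequencies alike come from B3LYP-D3(BJ)/def2-SVP, gas phase; each species counts as an ideal gas at 1 atm, 298.15 K.

This step has an electronic reaction energy of -46.6 kcal/mol; in free energy it stands at -31.9 kcal/mol: a correction of +14.7 kcal/mol.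

+12.3 kcal/mol is the entropy term by itself: two freely moving molecules have become one, which trades translation and rotation for vibration; the rest of the correction, +2.4 kcal/mol, is zero-point energy and thermal enthalpy.

Over 22,021 computed steps of every class in which two molecules become one (up to 28 non-hydrogen atoms), the median of the corrections is +18.1 kcal/mol and four in five fall between +16.1 kcal/mol and +19.7 kcal/mol; for a similar step of a class not counted here: add 18.1 kcal/mol to its electronic reaction energy; margin 2.0 kcal/mol. The margin is too narrow for some kinds of joining, though, whose correction is only about 15 kcal/mol.

Within the class, over 56 counted steps, the correction has its median at +15.6 kcal/mol; +14.5 kcal/mol to +16.6 kcal/mol holds four of five; the step told here stands inside that range.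

On a further step of the class the estimate of the reaction energy in free energy is its electronic reaction energy plus 15.6 kcal/mol, give or take 1.1 kcal/mol, as far as that range reaches from the median; it is the correction's spread that the margin measures: how accurate the reaction energy is at this level is another matter.

The coarser rule, worked on this step, gives -28.5 kcal/mol where the calculation has -31.9 kcal/mol: 3.4 kcal/mol apart, outside the coarser rule's margin of 2.0 kcal/mol.

By the class's median, -46.6 kcal/mol plus 15.6 kcal/mol, the estimate for this step is -31.0 kcal/mol: a gap of 0.9 kcal/mol to the computed -31.9 kcal/mol, inside the class's margin of 1.1 kcal/mol; on this step the class's rule is the closer of the two.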